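I begin with what is drawn. The alkene is `CC[C:4]1=[CH:7]CCCC1`. C4 carries the ethyl group and a ring methylene. C7 carries one hydrogen and a ring methylene. The ring has six carbons, and the double bond C4-C7 lies inside it. The partner is `[N-:2]=[N+:6]=[O:5]`, a chain of three atoms. N2 is at one end with the formal minus charge, N6 is in the middle with the formal plus charge, and O5 is at the other end.

Now the fork. N2 and O5 are the two ends that must bond to the alkene. Two ends meet two different carbons, so there are two ways to join them.

The first way is `[N-:2]=[N+:6]=[O:5].CC[C:4]1=[CH:7]CCCC1>>CC[C@:4]12CCCC[C@H:7]1[N:2]=[N:6][O:5]2`. O5-C4 forms and N2-C7 forms. I call this the ethyl-bearing carbon at oxygen path. It gives `CC[C@:4]12CCCC[C@H:7]1[N:2]=[N:6][O:5]2`, with the ring running C4, O5, N6, N2, C7.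

The second way is `[N-:2]=[N+:6]=[O:5].CC[C:4]1=[CH:7]CCCC1>>CC[C@:4]12CCCC[C@H:7]1[O:5][N:6]=[N:2]2`. O5-C7 forms and N2-C4 forms. I call this the ethyl-bearing carbon at nitrogen path. It gives `CC[C@:4]12CCCC[C@H:7]1[O:5][N:6]=[N:2]2`, with the ring running C7, O5, N6, N2, C4.

On either way C4 ends up with four neighbours that are not hydrogen, and C7 keeps its hydrogen. On either way O5-N6 drops to a single bond. The alkene bond between C4 and C7 drops to a single bond as well. The same atoms react, and the two paths differ in which end goes to which carbon.

What would a reader of the structures alone pick? The forecaster reasoned that O5 would be the electrophilic end and that N2 would be the nucleophilic end, which is probably mistaken, as in nitrous oxide the terminal nitrogen is usually the electrophilic end and the oxygen the nucleophilic one. The forecaster thought that C7 would have the larger share of the alkene's nucleophilic character. The forecaster judged that C4 would be the carbon best able to carry positive charge. The forecaster reasoned from the assumed polarity that matching the ends would put O5 on C7 and N2 on C4. The forecaster expected that the ethyl-bearing carbon at nitrogen path would have the lower barrier.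

Here the level is ωB97M-V/def2-TZVP//B3LYP-D3(BJ)/def2-SVP in the gas phase, energies are told in electronic energy and a barrier is measured from the separated molecules, save where something else is named. The blind forecast that the ethyl-bearing carbon at nitrogen path would have the lower barrier does not hold: the barrier in electronic energy above the separated molecules at ωB97M-V/def2-TZVP//B3LYP-D3(BJ)/def2-SVP in the gas phase on the ethyl-bearing carbon at oxygen path, 28.7 kcal/mol, and that on the ethyl-bearing carbon at nitrogen path, 29.7 kcal/mol, are about the same.

Next I walk each path to its transition state. At each one the reacting atoms form a ring of five atoms. I need a gauge for the new bonds, and here by bond order is meant the Wiberg bond order in the IAO basis, at B3LYP-D3(BJ)/def2-SVP.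

I take the path with oxygen on C4. O5-C4 stands at 34% of its change in bond order at the transition state of the ethyl-bearing carbon at oxygen path, and N2-C7 stands at 47% of its change in bond order.

Then I take the path with oxygen on C7. O5-C7 stands at 36% of its change in bond order at the transition state of the ethyl-bearing carbon at nitrogen path, and N2-C4 stands at 47% of its change in bond order.

I set the two barriers side by side. The barrier in electronic energy above the separated molecules at ωB97M-V/def2-TZVP//B3LYP-D3(BJ)/def2-SVP in the gas phase of the ethyl-bearing carbon at nitrogen path and that of the ethyl-bearing carbon at oxygen path lie 1.0 kcal/mol apart, which counts as about the same. I commit to the plain statement: the ethyl-bearing carbon at oxygen path and the ethyl-bearing carbon at nitrogen path lie too close to name a winner.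

I turn to the two saddle points themselves. The two paths are about the same in the mean share of their change in bond order that the two forming bonds have made and the synchronicity, all at the transition state. Where does each one stand along its path? The transition state is central in both paths.

What about the two products? The reaction energy in electronic energy between the separate, relaxed molecules of the two sides at ωB97M-V/def2-TZVP//B3LYP-D3(BJ)/def2-SVP in the gas phase on the ethyl-bearing carbon at oxygen path, -13.7 kcal/mol, and that on the ethyl-bearing carbon at nitrogen path, -13.3 kcal/mol, are about the same.

One last look at the barriers. The barrier in electronic energy above the separated molecules at B3LYP-D3(BJ)/def2-SVP in the gas phase on the ethyl-bearing carbon at oxygen path, 23.2 kcal/mol, and that on the ethyl-bearing carbon at nitrogen path, 24.2 kcal/mol, are about the same.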